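Read from the left of `O=C[c:1]1o[n:5][c:6](O)[cH:7]1>>O=C[C:1]12O[N:5]1[C:6](O)=[CH:7]2`, the reactant is an isoxazole ring with a formyl group on C1 and a hydroxyl group on C6, while C7, between those two carbons, bears one hydrogen. Sorted by what happens to the bonds, this step stands with steps that start from one molecule, from two public data sets, recomputed at one level, in which likewise a carbon-nitrogen bond forms, an aromatic carbon-carbon bond becomes a double bond, an aromatic carbon-carbon bond becomes a single bond, an aromatic carbon-nitrogen bond becomes a single bond, an aromatic carbon-oxygen bond becomes a single bond and an aromatic nitrogen-oxygen bond becomes a single bond. Membership goes by the changing bonds and by which of them share an atom, not by what else the molecule bears; the largest member has 10 non-hydrogen atoms. The ring oxygen links C1 to N5, and these two atoms share no bond in the reactant. N5 is joined to C6 and bears neither hydrogen nor substituent. The molecule is neutral and is drawn with no formal charges. In this step a new bond, C1-N5, forms between two atoms of that five-membered ring. C1-C7 drops to a single bond, C6-N5 drops to a single bond, and C6-C7 rises to a double bond. The product is a fused bicycle in which C1 and N5 are shared by a three-membered ring, completed by the oxygen, and a four-membered ring, completed by C6 and C7. C1 now bears four non-hydrogen neighbours: the formyl carbon, the oxygen, N5 and C7. N5 now bears three ring bonds, to C1, C6 and the oxygen. The double bond of the four-membered ring joins C6, with its hydroxyl group, to C7, with its hydrogen. B3LYP-D3(BJ)/def2-SVP for energies, geometries and harmonic frequencies alike, an ideal gas at 298.15 K and 1 atm; in this class one molecule passes through the saddle point, and barriers count from the minimum at the reactant end of the path. Zero-point energy, thermal enthalpy and entropy all change on the way up; the first two changes, and minus the temperature times the third, make the electronic barrier a free energy of activation. This step's barrier: 99.1 kcal/mol in electronic energy, 95.3 kcal/mol in free energy; the correction is -3.8 kcal/mol. The entropy term alone comes to -0.6 kcal/mol: a single molecule keeps its translation and nearly all its rotation on the way to the saddle point. -3.5 kcal/mol is the median correction over 32 of the class's steps, and -4.0 kcal/mol to -2.4 kcal/mol holds four in five of them; the step told here lies inside that range. A margin of 1.1 kcal/mol around the electronic barrier less 3.5 kcal/mol took in at least four in five of these steps: keep it for a further step. Checked on this step itself: 95.6 kcal/mol from the rule, 95.3 kcal/mol from the calculation, a distance of 0.3 kcal/mol, inside the margin.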